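Before any number is believed, look at what is drawn. In the diene `Br[C:8]([CH:7]=[CH2:1])=[CH2:9]` the bromine sits on C8, an inner carbon of the four-carbon chain, while C1 and C9 are unsubstituted methylene ends and C7 bears only hydrogen. In the alkene `CN(C)C(=O)[CH:6]=[CH2:2]` the dimethylamide group is attached through its carbonyl carbon to C6, and C2 is a bare methylene end. The product `CN(C)C(=O)[C@@H:6]1[CH2:1][CH:7]=[C:8](Br)[CH2:9][CH2:2]1` is a six-membered carbocycle.

Which bonds must change to get there? Two new bonds are needed: C1-C6 forms and C9-C2 forms. Inside the diene, C1-C7 drops to a single bond and C8-C9 drops to a single bond, while C7-C8 rises to a double bond. In the alkene, C6-C2 drops to a single bond. The bromine stays on C8, now an alkene carbon of the ring, and the amide stays on C6, now a stereocentre.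

What does the saddle point look like? The optimisation at B3LYP-D3(BJ)/def2-SVP in the gas phase finds the reacting atoms in a ring of six atoms, with the diene s-cis and the approach exo. The minima on both sides were optimised in the same way, and every other level named below is a single point on those structures.

How high is the barrier, and how much does the answer depend on who is asked? A convention is needed before anything is quoted: what follows is electronic energy at B3LYP-D3(BJ)/def2-SVP in the gas phase wherever nothing else is named, with each barrier counted from the separated molecules.

What does each change of level do? Staying with the same family and taking the dispersion-free variant to begin with, going from B3LYP-D3(BJ)/def2-SVP to B3LYP/6-31G(d)//B3LYP-D3(BJ)/def2-SVP, in electronic energy in the gas phase, raises the barrier, counted from the separated molecules, by 8.4 kcal/mol. With the dispersion term kept, going from B3LYP-D3(BJ)/def2-SVP to B3LYP-D3(BJ)/6-31G(d)//B3LYP-D3(BJ)/def2-SVP, in electronic energy in the gas phase, moves the barrier, counted from the separated molecules, by 0.8 kcal/mol, which counts as about the same. With the triple-zeta basis, going from B3LYP-D3(BJ)/def2-SVP to B3LYP-D3(BJ)/def2-TZVP//B3LYP-D3(BJ)/def2-SVP, in electronic energy in the gas phase, raises the barrier, counted from the separated molecules, by 3.7 kcal/mol. Then the second family: going from B3LYP-D3(BJ)/def2-SVP to M06-2X/6-31G(d)//B3LYP-D3(BJ)/def2-SVP, in electronic energy in the gas phase, raises the barrier, counted from the separated molecules, by 2.1 kcal/mol. Finally, going from B3LYP-D3(BJ)/def2-SVP to M06-2X/def2-TZVP//B3LYP-D3(BJ)/def2-SVP, in electronic energy in the gas phase, raises the barrier, counted from the separated molecules, by 5.7 kcal/mol.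

And the barriers themselves, one level beside another? In the calculation, the barrier in electronic energy above the separated molecules in the gas phase, always with the saddle point and the minima on both sides as optimised at B3LYP-D3(BJ)/def2-SVP, comes to 8.4 kcal/mol at B3LYP-D3(BJ)/def2-SVP, 16.9 kcal/mol at B3LYP/6-31G(d), 7.6 kcal/mol at B3LYP-D3(BJ)/6-31G(d), 12.1 kcal/mol at B3LYP-D3(BJ)/def2-TZVP, 10.5 kcal/mol at M06-2X/6-31G(d) and 14.1 kcal/mol at M06-2X/def2-TZVP.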